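I write the step down before anything else: `C[C:7]#[N+:1][CH2-:6].c1ccc(S[CH:2]=[CH2:4])cc1>>C[C:7]1=[N:1][CH2:6][CH2:4][C@H:2]1Sc1ccccc1`. The forecaster thought that the carbanion carbon C6 should be the nucleophilic end. I hold that thought and read the drawing.

As drawn, from left to right, this step is a 1,3-dipolar cycloaddition of a nitrile ylide to an alkene. Partner A is `[CH2-:6][N+:1]#[C:7]C`, which bears N1, C6 and C7, and partner B is `[CH2:4]=[CH:2]Sc1ccccc1`, which bears C2 and C4. In the first partner, N1 stands between C7 and C6. C7 carries the methyl group, N1 bears the formal plus charge, and C6 bears the formal minus charge. In the second, C2 carries the phenylthio group through sulfur, and C4 is the methylene end of the alkene. Two bonds form, C7-C2 and C6-C4, so a ring closes. The product ring has five atoms.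

Back to the forecaster. The forecaster reasoned that C4 should be the natural site for C6. It reasoned that attack there would put the developing negative charge on C2, where the sulfur could stabilize it. The forecaster expected C6-C4 to be well advanced at the transition state. It expected C7-C2 to stay long, since C7 would close on C2 only once that charge had built up. On the climb, the forecaster reasoned that a complex already stabilized by its contacts would add to the cost. It thought that the nucleophilic carbanion and the sulfur substituent would hold that cost down. For the look of the saddle point, the forecaster pictured one forming bond well on and the other barely begun, with the triple bond only partly relaxed. The forecaster concluded that the transition state would be central.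

Now I open the calculation. I start with the shape of the path. The path runs in one stage. The saddle point carries a single imaginary frequency of 258i cm-1.

I take the forming bonds one at a time. The optimised saddle point has C7-C2 at 2.47 Å at the transition state. The forecast of 2.70 Å for C7-C2 was 0.23 Å too long. I move to the other new bond. The same structure has C6-C4 at 2.49 Å. The forecast of 2.20 Å for C6-C4 was 0.29 Å too short. For scale, I look at the finished ring, which has C7-C2 at 1.53 Å at the product end of the path and C6-C4 at 1.54 Å.

Energies come next, and I fix the terms for them. The level is ωB97M-V/def2-TZVP//B3LYP-D3(BJ)/def2-SVP in the gas phase, the energies are given in electronic energy and a barrier is counted from the complex of the two partners, unless something else is named. Between the two ends of the path the calculation places a reaction energy of -70.9 kcal/mol in electronic energy between the minima at the two ends of the path at ωB97M-V/def2-TZVP//B3LYP-D3(BJ)/def2-SVP in the gas phase. How high is the climb? On the geometries optimised at B3LYP-D3(BJ)/def2-SVP, the saddle point's and those of the minima on both sides, the barrier in electronic energy above the complex of the two partners in the gas phase comes to 9.1 kcal/mol at B3LYP-D3(BJ)/def2-SVP, 8.4 kcal/mol at B3LYP-D3(BJ)/6-31G(d), 7.2 kcal/mol at PBE0-D3(BJ)/def2-SVP, 7.4 kcal/mol at PBE0-D3(BJ)/def2-TZVP and 10.2 kcal/mol at ωB97M-V/def2-TZVP. The blind forecast of 14.0 kcal/mol for the barrier in electronic energy above the complex of the two partners at ωB97M-V/def2-TZVP//B3LYP-D3(BJ)/def2-SVP in the gas phase was 3.8 kcal/mol too high.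

What goes into that climb? I look at the cost of shape. The electronic distortion energy of partner B at B3LYP-D3(BJ)/def2-SVP in the gas phase, 5.2 kcal/mol, is smaller than that of partner A, 9.6 kcal/mol. Against that cost stands an electronic interaction energy of -14.3 kcal/mol between the two distorted partners at the transition state at B3LYP-D3(BJ)/def2-SVP in the gas phase.

Then the orbitals of the separate partners. The gap from the HOMO of partner B to the LUMO of partner A at B3LYP-D3(BJ)/def2-SVP, 5.7 eV, is larger than the gap from the HOMO of partner A to the LUMO of partner B at B3LYP-D3(BJ)/def2-SVP, 4.7 eV. I check the charge next, and I settle the terms for it. Charges are IAO charges and bond orders are Wiberg bond orders in the IAO basis, at B3LYP-D3(BJ)/def2-SVP. Partner A has given up 0.16 e of charge at the transition state. Partner B has taken up 0.16 e of charge at the transition state.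

One question remains: where on the path does the saddle point stand? I go to the bond orders. The saddle point has C7-C2 with a bond order of 0.20 at the transition state and C6-C4 with a bond order of 0.24. The bonds already present in the partners show C2-C4 with a bond order of 1.71 and C6-N1 with a bond order of 1.43. On average the two forming bonds stand at 22% of their change in bond order. The blind forecast that the transition state would be central does not hold: the transition state is early.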